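Student: In `[O:5]=[CH2:9].CO[N:2](O)[CH2:4]C>>CO[N:2](O)[CH2:9][O:5][CH2:4]C`, which bonds change, and how high is the barrier of this step?

Tutor: Start with what sits on the reacting atoms as drawn. C9 is the carbon of formaldehyde, `[CH2:9]=[O:5]`, and it bears two hydrogens and a double bond to O5. The second molecule, `C[CH2:4][N:2](O)OC`, has its reacting nitrogen N2 bonded to three groups: a methoxy group through its oxygen, a hydroxyl group, and an ethyl group through C4. C4 is the methylene carbon of that ethyl group, with two hydrogens and a methyl group on it. A carbon-nitrogen bond forms, a carbon-oxygen bond forms, a carbon-nitrogen bond breaks and a carbon-oxygen double bond becomes a single bond: this pattern the step shares with the other members of its class, steps that start from two molecules, all from a public data set, all recomputed at one level. The sorting looks at the changing bonds and at which of them share an atom, at nothing beyond in the molecules; the members hold up to 10 non-hydrogen atoms.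

Two molecules enter and one molecule comes out. On the nitrogen side, C4-N2 breaks and C9-N2 forms in the same step, so N2 exchanges its ethyl group for the carbon of formaldehyde. On the formaldehyde side, C4-O5 forms and C9-O5 drops to a single bond. At the saddle point the reacting atoms N2, C9, O5 and C4 form a ring of four atoms. The product, `C[CH2:4][O:5][CH2:9][N:2](O)OC`, has C9 as a methylene carbon between N2 and O5, while O5 bears the ethyl group through C4.

B3LYP-D3(BJ)/def2-SVP for energies, geometries and harmonic frequencies alike, ideal gases at 298.15 K and 1 atm each; in this class two molecules meet at the saddle point, and barriers count from the separated molecules. A free energy of activation holds more than the electronic barrier: the changes in zero-point energy and thermal enthalpy, and the entropy change times minus the temperature. In free energy the barrier of this step reads 69.6 kcal/mol, in electronic energy 57.3 kcal/mol: they differ by the correction, +12.3 kcal/mol. +11.9 kcal/mol is the entropy term by itself: where two molecules moved and turned freely, one unit does so at the saddle point, and the rest has become vibration. Four in five of 120 counted steps of the class show a correction from +11.8 kcal/mol to +15.4 kcal/mol, median +14.0 kcal/mol; this step's correction lies inside that range. Adding 14.0 kcal/mol to the electronic barrier of each of these steps gave the one in free energy to within 2.2 kcal/mol in at least four cases in five: the margin to keep. Here: 71.3 kcal/mol by the sum, 69.6 kcal/mol by the calculation: 1.7 kcal/mol apart, inside the margin.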